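Which groups sit on or next to the reacting atoms in `CC[N:9]=[N+:7]=[N-:8].C[C:5]#[C:4]c1ccccn1>>CC[n:9]1[n:7][n:8][c:5](C)[c:4]1-c1ccccn1`? In the azide, N9 bears the ethyl group, and the terminal nitrogen N8 bears no group. In the alkyne, C5 bears a methyl group. C4 bears a pyridine ring, joined through the ring carbon next to the ring nitrogen.

As drawn, from left to right, this step is a 1,3-dipolar cycloaddition of an azide to an alkyne.

Which atoms of the azide meet which atoms of the alkyne? Two bonds form: N9-C4 and N8-C5. The nitrogen with the ethyl group meets the carbon with the pyridine ring, and the terminal nitrogen meets the carbon with the methyl group.

What becomes of the bonds between these atoms? C4-C5 is a triple bond in the alkyne and a ring bond in the product. N7-N8 joins the central and terminal nitrogens of the azide and is a ring bond in the product.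

What is new in the product? It has a five-membered triazole ring, closed through N9, N7, N8, C5 and C4, and its drawing carries no formal charges. N9 bears the ethyl group, C4 the pyridine ring and C5 the methyl group.

In this class two molecules meet at the saddle point; level, geometries and harmonic frequencies: B3LYP-D3(BJ)/def2-SVP, gas phase; both barriers count from the separated molecules.

The energy that vibrations keep at absolute zero, the zero-point energy, differs between starting point and saddle point: that difference is added to the electronic barrier.

This step's barrier goes from 12.1 kcal/mol in electronic energy to 13.0 kcal/mol with zero-point energy: by +0.9 kcal/mol.

Over 177 counted steps of the class: a median correction of +0.7 kcal/mol, +0.5 kcal/mol to +0.9 kcal/mol for four in five; this step's correction lies at the upper end of that range.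

The rule to carry over: electronic barrier plus 0.7 kcal/mol gives the barrier with zero-point energy, within 0.2 kcal/mol for at least four in five counted steps.

On this step the rule predicts 12.8 kcal/mol, the calculation finds 13.0 kcal/mol, 0.2 kcal/mol away, inside the margin.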